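`O=C[C:2]1=[CH:7][C@H:6](c2ccccc2)[N:1]=[N:4][CH2:5]1>>O=C[C:2](/[CH:7]=[CH:6]/c1ccccc1)=[CH2:5].[N:1]#[N:4]`

`Cl[C:2]1=[CH:7][C@@H:6](c2ccccc2)[N:1]=[N:4][CH2:5]1>>Cl[C:2](/[CH:7]=[CH:6]/c1ccccc1)=[CH2:5].[N:1]#[N:4]`

The two reactions drawn here belong to one class: read from left to right, each is a retro-Diels-Alder loss of dinitrogen from a 3,6-dihydropyridazine to a diene.

Same core in both: a six-membered ring of C2, C7, C6, N1, N4 and C5, with a double bond between C2 and C7 and another between N1 and N4. C6 carries a phenyl group and one hydrogen; C5 is a ring methylene. Two bonds break, C6-N1 and C5-N4, and no connection forms between atoms that were apart. Order changes inside the remaining framework: C6-C7 rises to a double bond, C2-C5 rises to a double bond, C7-C2 drops to a single bond, and N4-N1 rises to a triple bond.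

Apart from the opposite hands drawn at C6, which are arbitrary since the two enantiomers of each member react alike, the one thing that differs is the group on C2. The formyl member has a formyl group there, bonded through its carbon; the chloro member has a chlorine atom. C2 is an end of neither breaking bond. It is bonded directly to C5, an end of C5-N4, and C7 lies between it and C6, so the group sits next to an atom that loses a bond.

Each reaction gives dinitrogen, made of N1 and N4, and an open-chain diene: C5 is its methylene end, C2 an internal carbon bearing the group, and C6 the end bearing phenyl.

Both members' barriers are counted from the reactant at its lowest located minimum; no lower barrier is named where the two lie within 1.0 kcal/mol; both kinds of energy are asked on one set of geometries, optimised at B3LYP-D3(BJ)/def2-SVP, with the harmonic frequencies from there; all barriers here come from one level, B3LYP-D3(BJ)/def2-SVP, in the gas phase; a zero-point-corrected energy holds the electronic energy and the zero-point energy of the harmonic vibrations. The barriers in electronic energy are 4.4 kcal/mol for the formyl member and 7.1 kcal/mol for the chloro member, a gap of 2.7 kcal/mol with the formyl member as the lower. In the zero-point-corrected energy the calculation gives 2.7 kcal/mol for the formyl member and 5.2 kcal/mol for the chloro member; between the two lies a gap of 2.5 kcal/mol, the formyl member being the lower. The formyl member's barrier moves by -1.7 kcal/mol from electronic energy to the zero-point-corrected energy, the chloro member's by -1.9 kcal/mol: the gap (the chloro member's barrier less the formyl member's) goes from +2.7 kcal/mol to +2.5 kcal/mol and so moves by 0.2 kcal/mol. Across 315 counted pairs of 253 reactions in this class, by size, the median move is 1.8 kcal/mol for a barrier and 0.1 kcal/mol for a gap, and eight gaps of ten move by 0.3 kcal/mol or less; the order that is called in electronic energy, in 144 pairs, stands in the zero-point-corrected energy in 131, is turned round in none and is too close to call in 13; the count holds this pair too. If a further pair of this class is in question, the gap in the zero-point-corrected energy is estimated as the gap in electronic energy, plus or minus 0.3 kcal/mol in eight cases of ten; a single barrier is another matter: its median move, 1.8 kcal/mol, is at least twice the gap's, 0.1 kcal/mol; these numbers leave aside how near the harmonic treatment comes to the truth. The gap of this pair moves by 0.2 kcal/mol, which lies within the 0.3 kcal/mol of eight in ten; the order of the two holds, with the formyl member the lower in electronic energy as in the zero-point-corrected energy.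

How often such an estimate holds was counted on some computed cases of the class; for further cases it may hold less often.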